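`O=[S:6]1(=O)[CH2:4][CH:8]=[CH:7][C@@H:5]1c1ccoc1`

Notes to self on the furan-bearing sulfone ring.

Start with what sits on the atoms that matter. S6 carries two doubly bonded oxygens and stands in a five-membered ring between C4 and C5. C4 is a plain methylene. C5 has one hydrogen, is a stereocentre and carries the furan ring, joined through a furan carbon that is not bonded to the furan oxygen. Beside those two sit C8 and C7, joined by the one double bond of the ring: C8 is bonded to C4, and C7 is bonded to C5. So each carbon on sulfur is allylic, and only C5 has a substituent.

The reaction as drawn: `O=[S:6]1(=O)[CH2:4][CH:8]=[CH:7][C@@H:5]1c1ccoc1>>O=[S:6]=O.c1cc(/[CH:5]=[CH:7]\[CH:8]=[CH2:4])co1`.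

Reading it forward, S6 leaves the ring with both its oxygens, as the sulfur dioxide `O=[S:6]=O`. C4-S6 breaks and C5-S6 breaks; those are the two bonds that break, and no new bond joins atoms that were apart. The carbons stay linked in the order C4, C8, C7, C5, now as an open chain. C4-C8 rises to a double bond. C7-C5 rises to a double bond. C8-C7 drops to a single bond. What remains is the diene `[CH2:4]=[CH:8]/[CH:7]=[CH:5]\c1ccoc1`, with a methylene end at C4 and the furan ring at the other end, on C5. C5 is no longer a stereocentre in the product. As drawn, the furan ring and C8 stand on the same side of the double bond between C5 and C7. No atom of the furan ring is among the labelled ones, and none of its bonds is on the list of changes.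

One ring goes in, two molecules come out. How high is the pass between them?

No structure was relaxed in a solvent: each number there rests on single points at the gas-phase geometries and is set against the gas phase; energies are electronic, at B3LYP-D3(BJ)/def2-SVP, the barrier counted from the minimum at the reactant end of the path; 0.5 kcal/mol or less counts as about the same. For the ring opening of `O=[S:6]1(=O)[CH2:4][CH:8]=[CH:7][C@@H:5]1c1ccoc1`, the calculation gives a barrier of 18.4 kcal/mol in the gas phase. For acetonitrile, the conductor-like model raises the barrier by 1.6 kcal/mol; SMD raises it by 1.4 kcal/mol. For toluene, the conductor-like model raises the barrier by 1.0 kcal/mol; SMD raises it by 0.6 kcal/mol. Of the two solvents in the conductor-like model, acetonitrile gives the higher barrier, by 0.6 kcal/mol. By charge is meant the IAO charge. The labelled atoms are S6, its ring neighbours C4 and C5, and the ring double-bond carbons C7 and C8; at them C4-S6 and C5-S6 break, C4-C8 and C7-C5 rise to double bonds, and C8-C7 drops to a single bond. At the transition state the labelled atoms bear 0.63 e less charge, signs aside, than at the reactant end of the path. In every 100 steps computed alike whose labelled atoms bear over 0.10 e less charge, signs aside, at the transition state, acetonitrile in the conductor-like model lowers the barrier in 31, raises it in 34 and leaves it about the same in 35: this step belongs to the 34 with the higher barrier; in SMD acetonitrile raises this step's barrier. With the geometries unchanged, a better level, ωB97M-V/def2-TZVP, gives this step a gas-phase barrier of 33.9 kcal/mol.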